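`C1[C@@H]2N3[C@H]1[C@@H:2]3[C@@H:4]2[OH:8]`

As drawn, C4 carries a hydroxyl group, O8 with H8 on it, plus one hydrogen, and its two carbon neighbours are C2 and a methine carbon bonded to the nitrogen: `C1[C@@H]2N3[C@H]1[C@@H:2]3[C@@H:4]2[OH:8]>>C1[C@@H]([CH:4]=[O:8])N2[C@H]1[CH2:2]2`. Steps of two public data sets, computed anew, with the same pattern of forming, breaking and order-changing bonds between the same elements make up its class.

The reactant `[OH:8][C@H:4]1[C@H:2]2[C@H]3C[C@@H]1N23` is a secondary alcohol on a saturated tricyclic cage of six ring atoms, five carbons and one nitrogen, with no formal charges. The nitrogen is a tertiary amine nitrogen with three ring carbons on it. C2 is one of those three: it bears one hydrogen and is bonded to the nitrogen, to C4 and to a methine carbon of its own. That methine carbon beside C2 closes a three-membered ring with C2 and the nitrogen. It also belongs to a four-membered ring with the nitrogen, the methine carbon beside C4 and the one methylene group of the cage. Another four-membered ring runs through C2, C4, the methine carbon beside C4 and the nitrogen, and C4-C2 is one of its sides.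

Four bonds change, all among H8, O8, C4 and C2. H8 leaves O8 for C2: O8-H8 breaks and C2-H8 forms. C4-C2 breaks, and O8-C4 rises to a double bond. At the saddle point these reacting atoms form a ring of four atoms.

The product `[O:8]=[CH:4][C@@H]1C[C@@H]2[CH2:2]N21` is an aldehyde: C4 now bears a double bond to O8 and one hydrogen, as a formyl group on the methine carbon beside the nitrogen, and C2 is a methylene carbon, keeping its bonds to the nitrogen and to its methine neighbour.

Gas phase, electronic energies, barriers from the minimum at the reactant end of the path; the geometries come from B3LYP-D3(BJ)/def2-SVP. This step's barrier reads 75.8 kcal/mol at B3LYP/def2-SVP and 75.5 kcal/mol at B3LYP-D3(BJ)/def2-SVP, a move by -0.3 kcal/mol. In its class, 194 steps computed alike, the same change comes to 0.0 kcal/mol in the median and to between -0.4 kcal/mol and +0.4 kcal/mol in eight of ten: this step lies inside that span. Between B3LYP/def2-SVP and B3LYP-D3(BJ)/def2-SVP the class's median move is small, 0.0 kcal/mol: on a next step of this class computed alike it is the allowance that counts: 0.4 kcal/mol around the barrier at B3LYP/def2-SVP with the median added, as in eight of ten or more of these steps. For this step too the sum came within the allowance: 75.8 kcal/mol, 0.3 kcal/mol from its barrier at B3LYP-D3(BJ)/def2-SVP; taken as it is, the barrier at B3LYP/def2-SVP misses that at B3LYP-D3(BJ)/def2-SVP by 0.3 kcal/mol; this step is itself among the 194 steps counted.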